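The methyl member: `C[C:4]#[N+:5][CH2-:3].COC[C:1]#[N:9]>>COC[C:1]1=[N:9][CH2:3][N:5]=[C:4]1C`. The hydrogen member: `[CH:4]#[N+:5][CH2-:3].COC[C:1]#[N:9]>>COC[C:1]1=[N:9][CH2:3][N:5]=[CH:4]1`. The pair shown is made of two reactions of a single class: from left to right as drawn, a 1,3-dipolar cycloaddition of a nitrile ylide to a cyano group each time.

The methyl member and the hydrogen member both take the same cyano compound, methoxyacetonitrile, whose cyano carbon C1 is triple-bonded to N9 and carries the methoxymethyl chain. Its partner on the left-hand side is a nitrile ylide: a methylene end C3, negatively charged as drawn, bonded to the positively charged N5, which is triple-bonded to C4. On the right-hand side of each reaction stands one neutral molecule with a five-membered ring. It has two bonds that the left-hand side lacks: C4-C1 and C3-N9. C1-N9 is a triple bond on the left-hand side and a double bond on the right-hand side. The triple bond of the ylide is also drawn double on the right-hand side, and the formal charges are gone. The one group changed sits on C4, an atom whose bonds change: the methyl member has a methyl group there and the hydrogen member a hydrogen, on both sides of the reaction.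

Lower means more negative or less positive, and a lower member is named only where the two differ by more than 1.0 kcal/mol; neither the kind of energy nor the level changes: each number is an electronic reaction energy at B3LYP-D3(BJ)/def2-SVP; for both members the reaction energy is taken between the separate, relaxed molecules of the two sides, right-hand side less left-hand side; the structures of reactants and products were optimised once, in the gas phase, and both media use them. The reaction energies in the gas phase are -64.9 kcal/mol (the methyl member) and -62.7 kcal/mol (the hydrogen member); the difference comes to 2.2 kcal/mol, and the lower value belongs to the methyl member. The methyl member has a reaction energy of -62.6 kcal/mol in a conductor-like polarizable continuum model of acetonitrile, the hydrogen member one of -60.1 kcal/mol; the methyl member's reaction energy is the lower of the two, by 2.5 kcal/mol. The hydrogen member's reaction energy less the methyl member's equals the energy of an exchange on paper, in which the hydrogen member's reaction runs forwards and the methyl member's backwards. Putting the conductor-like model of acetonitrile in place of the gas phase shifts the methyl member's reaction energy by +2.3 kcal/mol and the hydrogen member's by +2.6 kcal/mol; the difference was +2.2 kcal/mol and becomes +2.5 kcal/mol: a change of 0.3 kcal/mol. The count for this class covers 38 pairs built from 30 reactions: signs aside, the median is 2.3 kcal/mol for a reaction energy's shift and 0.4 kcal/mol for a difference's change, and 1.4 kcal/mol bounds the change in eight pairs out of ten; a lower member can be named in the gas phase in 27 pairs: in the conductor-like model of acetonitrile the same member is lower in 23, the other in none, and the call is too close in 4; this pair was itself counted. If the pair is a new one of this class, the difference in the gas phase is kept as the estimate in the conductor-like model of acetonitrile, with 1.4 kcal/mol either way covering eight cases out of ten; in 23 of the 27 ranked pairs the lower member stays the same; for a single reaction energy the median shift is 2.3 kcal/mol, two times the difference's 0.4 kcal/mol or more; whether the continuum model is right in itself, these counts do not say. Held against that rule, this pair's difference changes by 0.3 kcal/mol, within the rule's 1.4 kcal/mol; and the methyl member keeps the lower reaction energy from the gas phase to the conductor-like model of acetonitrile.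

How often such an estimate holds was counted on some computed cases of the class; for further cases it may hold less often.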